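`[CH2:1]=[N+:9]=[N-:8].C[C:7](C(=O)C(F)(F)F)=[CH2:6]`

Two bonds have to be made, C1-C7 and N8-C6, in the step `[CH2:1]=[N+:9]=[N-:8].C[C:7](C(=O)C(F)(F)F)=[CH2:6]>>C[C@@:7]1(C(=O)C(F)(F)F)[CH2:1][N:9]=[N:8][CH2:6]1`. C7-C6 drops to a single bond, and C1-N9 drops to a single bond. C7 carries a methyl group and a carbonyl group bearing the trifluoromethyl group, and C6 is the methylene end of the alkene. The formal charges on N9 and N8 are absent from the product, where C7, C1, N9, N8 and C6 make up a ring of five atoms. The step drawn here, read from left to right, is a 1,3-dipolar cycloaddition of a diazo compound to an alkene. At the transition state the reacting atoms form a ring of five atoms, and the shape is s-trans: the non-reacting carbonyl group on C7 has its oxygen on the side of its bond to C7 away from the double bond C7-C6.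

How high is the barrier of this step? What becomes of that number when the kind of energy changes, and when the count starts from another point? Energies here take the setting, unless another is named: electronic energy, ωB97M-V/def2-TZVP//B3LYP-D3(BJ)/def2-SVP, the gas phase, with a barrier measured from the separated molecules. On that footing the step has a barrier of 12.8 kcal/mol above the separated molecules, in electronic energy at ωB97M-V/def2-TZVP//B3LYP-D3(BJ)/def2-SVP in the gas phase. With zero-point energy, the step has a barrier of 14.9 kcal/mol above the separated molecules, in electronic energy with zero-point energy at ωB97M-V/def2-TZVP//B3LYP-D3(BJ)/def2-SVP in the gas phase. Enthalpy brings a barrier of 13.8 kcal/mol above the separated molecules, in enthalpy at ωB97M-V/def2-TZVP//B3LYP-D3(BJ)/def2-SVP in the gas phase. The harmonic free energy yields a barrier of 27.2 kcal/mol above the separated molecules, in free energy (harmonic, 1 atm) at ωB97M-V/def2-TZVP//B3LYP-D3(BJ)/def2-SVP in the gas phase. The treatment of low modes after Grimme gives each vibration an entropy between that of a harmonic oscillator and that of a free rotor, closer to the rotor the softer the vibration, while zero-point energy and enthalpy stay harmonic. With that treatment the step has a barrier of 27.3 kcal/mol above the separated molecules, in free energy (low modes after Grimme, 1 atm) at ωB97M-V/def2-TZVP//B3LYP-D3(BJ)/def2-SVP in the gas phase. A change of standard state brings a barrier of 25.4 kcal/mol above the separated molecules, in free energy (low modes after Grimme, 1 M) at ωB97M-V/def2-TZVP//B3LYP-D3(BJ)/def2-SVP in the gas phase.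

From where is the barrier counted? So far the zero has been the separated molecules. The two partners also form a complex, a minimum at the reactant end of the path. That zero gives a barrier of 17.1 kcal/mol above the complex of the two partners, in electronic energy at ωB97M-V/def2-TZVP//B3LYP-D3(BJ)/def2-SVP in the gas phase. With low modes after Grimme, the same zero gives a barrier of 20.1 kcal/mol above the complex of the two partners, in free energy (low modes after Grimme, 1 atm) at ωB97M-V/def2-TZVP//B3LYP-D3(BJ)/def2-SVP in the gas phase. Counted from the complex of the two partners the barrier in electronic energy at B3LYP-D3(BJ)/def2-SVP in the gas phase is 6.3 kcal/mol higher than counted from the separated molecules. One caution: in a basis of this size each partner borrows the other's basis functions once the two are close, which lowers the complex and the transition state by a few kcal/mol against the separated molecules (basis-set superposition).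

The path shows a reaction energy of -23.3 kcal/mol between the minima at the two ends of the path, in electronic energy at B3LYP-D3(BJ)/def2-SVP in the gas phase. The calculation gives a reaction energy of -30.4 kcal/mol between the minima at the two ends of the path, in electronic energy at ωB97M-V/def2-TZVP//B3LYP-D3(BJ)/def2-SVP in the gas phase.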